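`C[C@@H:2]1[CH:9]=[C:3](c2cccc([N+](=O)[O-])c2)[CH2:5][S:8]1(=O)=O`

C2 carries a methyl group and one hydrogen, and it stands between S8 and the ring carbon C9. C3 carries a phenyl ring with a nitro group at its meta position, while C9 carries a single hydrogen. C5 is a methylene carbon placed between C3 and S8, and S8 itself bears two oxo oxygens. All of these atoms belong to one molecule, `C[C@@H:2]1[CH:9]=[C:3](c2cccc([N+](=O)[O-])c2)[CH2:5][S:8]1(=O)=O`. This molecule is a cyclic sulfone, and its ring has five members: four carbons and one sulfur. Within the ring, C9 and C3 are joined by the one carbon-carbon double bond, and C2 is the one stereogenic centre, drawn with a defined configuration. The sulfur is flanked by C2 and C5, the two saturated ring carbons.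

The reaction as drawn is `C[C@@H:2]1[CH:9]=[C:3](c2cccc([N+](=O)[O-])c2)[CH2:5][S:8]1(=O)=O>>C/[CH:2]=[CH:9]/[C:3](c1cccc([N+](=O)[O-])c1)=[CH2:5].O=[S:8]=O`. C2-S8 breaks and C5-S8 breaks, so two bonds break, the ring opens, and the sulfur departs with both of its oxygens as sulfur dioxide, `O=S=O`. In the carbon chain left behind, C2-C9 rises to a double bond, C3-C5 rises to a double bond, and C9-C3 drops to a single bond. The four carbons C2, C9, C3 and C5 thus make up the backbone of the diene `[CH2:5]=[C:3](/[CH:9]=[CH:2]/C)c1cccc([N+](=O)[O-])c1`. The methyl group stays on C2, which sits at one end of the diene with its hydrogen. The nitro-substituted phenyl ring stays on C3, an inner carbon of the diene, next to C9 with its hydrogen. C5 becomes the methylene terminus at the other end. The stereogenic centre at C2 gives way to a stereogenic double bond, drawn with the methyl group and C3 trans across C2-C9.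

A card of this reaction's class is counted over 36 reactions that we have computed ourselves, each with a path that joins its two ends; each is, as drawn, a cheletropic loss of sulfur dioxide from a 3-sulfolene to a diene; all of them are computed here along the path that forms the new stereogenic double bond in the (E) form, start from a 3-sulfolene with groups at position 2 or 5 and at position 3 or 4, and vary in the group on a double-bond carbon of 3-sulfolene, with a fixed methyl group on the saturated ring carbon on the far side of the double bond. The level is ωB97M-V/def2-TZVP//B3LYP-D3(BJ)/def2-SVP in the gas phase, the energies are electronic, and a barrier counts from the minimum at the reactant end of the path. The card's median barrier is 32.4 kcal/mol, and eight of ten of its barriers lie between 31.3 kcal/mol and 33.3 kcal/mol. With each member left out in turn, the median of the others misses its barrier by 0.7 kcal/mol on the mean and comes within two kcal/mol for 97% of them. Made without this reaction, the estimate is 32.5 kcal/mol. Its calculated barrier is 32.0 kcal/mol. Against the card's middle eight tenths this barrier lies inside the span. The estimate is 0.5 kcal/mol too high; this miss is about as large as the card's mean error, 0.7 kcal/mol. At the saddle point, C2-S8: between 2.42 Å and 2.48 Å in eight of ten of the card's reactions, 2.45 Å by the card's estimate, 2.48 Å in the calculation; C5-S8: between 2.10 Å and 2.20 Å in eight of ten of the card's reactions, 2.14 Å by the card's estimate, 2.10 Å in the calculation. As judged by how far its bonds have changed, the saddle point is central.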